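Start with what the drawings show and nothing more. The diene is `[CH2:1]=[CH:2][C:7](=[CH2:5])F`, with a fluorine on C7, and it is the same molecule in both reactions. Its partner is `[CH2:3]=[CH:4]C(=O)N(C)C` in the dimethylcarbamoyl member and `[CH2:3]=[CH:4][N+](=O)[O-]` in the nitro member. The group that varies stands on C4, an atom of the reacting double bond, and that carbon gains a bond. Its neighbour C3 is a plain methylene end. C1-C4 and C5-C3 form, and a six-membered ring closes. C2-C7 rises to a double bond, while C1-C2, C7-C5 and C4-C3 each drop to a single bond.

What would a change on C4 do to the barrier? The forecaster reasoned that the barrier would be set chiefly by how strongly the partner would pull electrons out of its carbon-carbon double bond. It thought the nitro group would be among the strongest acceptors. It judged the dimethylcarbamoyl group a weak acceptor because the nitrogen lone pair would donate into the carbonyl. The forecaster expected the nitro member to have the lower barrier and expected a gap that reflected the distance between a very strong and a very weak acceptor.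

Barriers are counted from the separated molecules; unless something else is named they are given in electronic energy, in the gas phase, at ωB97M-V/def2-TZVP//B3LYP-D3(BJ)/def2-SVP. On the order of the two barriers, the blind forecast that the nitro member would have the lower barrier holds: the barrier in electronic energy above the separated molecules at ωB97M-V/def2-TZVP//B3LYP-D3(BJ)/def2-SVP in the gas phase for the dimethylcarbamoyl member, 17.9 kcal/mol, is higher than that for the nitro member, 16.2 kcal/mol. The blind forecast of 8.0 kcal/mol for the gap by which the nitro member would lie below the other, both barriers taken in electronic energy above the separated molecules at ωB97M-V/def2-TZVP//B3LYP-D3(BJ)/def2-SVP in the gas phase, came out 6.3 kcal/mol too large. From one member to the other, the barrier in electronic energy above the separated molecules at ωB97M-V/def2-TZVP//B3LYP-D3(BJ)/def2-SVP in the gas phase of the nitro member lies 1.7 kcal/mol below that of the dimethylcarbamoyl member.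

Two barriers say nothing yet about the saddle points, and what has to be known next is their geometry. Both transition states are endo, and in each the reacting atoms form a ring of six atoms. The group stands on C4, and C1-C4 is the new bond at that carbon. How long is it in each member, and how long is the other new bond, C5-C3? C1-C4 at the transition state of the dimethylcarbamoyl member, 2.47 Å, is longer than C5-C3, 2.09 Å. C5-C3 at the transition state of the nitro member, 2.11 Å, is shorter than C1-C4, 2.48 Å.

Lengths alone leave open how far each bond has come, and that needs a measure. By bond order is meant the Wiberg bond order in the IAO basis, at B3LYP-D3(BJ)/def2-SVP. Taking each member in turn, C5-C3 is further along than C1-C4 at the transition state of the dimethylcarbamoyl member, and C5-C3 is further along than C1-C4 at the transition state of the nitro member. Set side by side, the two members are about the same in the C1-C4 distance, the C5-C3 distance, the share of its change in bond order that C1-C4 has made and the share of its change in bond order that C5-C3 has made, all at the transition state.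

And where on the path do these saddle points stand? The transition state is early in both members. Where does the step end? The reaction energy in electronic energy between the separate, relaxed molecules of the two sides at ωB97M-V/def2-TZVP//B3LYP-D3(BJ)/def2-SVP in the gas phase for the nitro member, -50.8 kcal/mol, is lower than that for the dimethylcarbamoyl member, -47.9 kcal/mol.

A last check concerns the method: does the order of the two barriers depend on taking the energies at the level of the geometries? The barrier in electronic energy above the separated molecules at B3LYP-D3(BJ)/def2-SVP in the gas phase for the nitro member, 8.9 kcal/mol, is lower than that for the dimethylcarbamoyl member, 11.0 kcal/mol.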